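Take the reactant `Brc1ccc([C@@H:10]2[CH2:11][C@H:8]3[CH:1]=[CH:3][C@@H:9]2[CH:2]=[CH:6]3)cc1` and read what sits on its reacting atoms. C10 bears a para-bromophenyl group and one hydrogen, and you find C11, its neighbour, as a methylene carbon with two hydrogens. C8 and C9 are the bridgeheads, each with one hydrogen, and each is bonded to one of those two carbons: C8 to C11, C9 to C10. What else links the bridgeheads? You can trace two more bridges, one through C1 and C3, one through C6 and C2, and each of them carries a double bond, C1-C3 in the one and C2-C6 in the other. Here is the whole reaction: `Brc1ccc([C@@H:10]2[CH2:11][C@H:8]3[CH:1]=[CH:3][C@@H:9]2[CH:2]=[CH:6]3)cc1>>Brc1ccc([CH:10]=[CH2:11])cc1.[cH:8]1[cH:1][cH:3][cH:9][cH:2][cH:6]1`. As drawn, from left to right, this step is a retro-Diels-Alder loss of an alkene from a bicyclooctadiene to an arene. Which bonds break? Two of them, C8-C11 and C9-C10, the two that tie the saturated bridge to the bridgeheads. What leaves? C10-C11 rises to a double bond, and you have a free alkene in which C10 bears the aryl group and one hydrogen and C11 bears two hydrogens. And what stays behind? C8, C1, C3, C9, C2 and C6 now make up a benzene ring, with one hydrogen on each carbon. Both barriers are electronic energies in the gas phase, counted from the reactant at its lowest located minimum, on geometries from B3LYP-D3(BJ)/def2-SVP. Between B3LYP-D3(BJ)/def2-SVP and B3LYP-D3(BJ)/def2-TZVP this step's barrier moves by -2.2 kcal/mol: from 23.3 kcal/mol to 21.1 kcal/mol. Over 124 steps of the class, computed alike, that change has a median of -2.5 kcal/mol; its middle eight tenths run from -2.8 kcal/mol to -2.2 kcal/mol: this step lies at the upper edge of that span. An estimate for a next step of the class computed alike: its barrier at B3LYP-D3(BJ)/def2-SVP and the class's median on top, 0.3 kcal/mol either way, for the barrier at B3LYP-D3(BJ)/def2-TZVP; eight of ten or more of the counted steps bear that out. Left as it stands, this step's 23.3 kcal/mol at B3LYP-D3(BJ)/def2-SVP lies 2.2 kcal/mol from its barrier at B3LYP-D3(BJ)/def2-TZVP; once the median is added the distance is 0.3 kcal/mol (the sum: 20.8 kcal/mol): within the allowance. This step belongs to the 124 steps counted. This step's barrier is better taken from ωB97M-V/def2-TZVP, which on the same geometries gives 31.7 kcal/mol.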